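`CC(=O)/[CH:2]=[N+:8](/C)[O-:7].CC(=O)[C:1](C)=[CH2:6]`

C2-C6 and O7-C1 are the two bonds to be made in `CC(=O)/[CH:2]=[N+:8](/C)[O-:7].CC(=O)[C:1](C)=[CH2:6]>>CC(=O)[C@H:2]1[N:8](C)[O:7][C@:1](C)(C(C)=O)[CH2:6]1`, and the drawing marks no bond as lost outright. C2-N8 drops to a single bond, and C6-C1 drops to a single bond. C2 carries an acetyl group and a hydrogen and is joined to N8, which bears a methyl group and O7. C1 bears a methyl group and an acetyl group, and C6 is the methylene end. The step drawn here, read from left to right, is a 1,3-dipolar cycloaddition of a nitrone to an alkene. Its saddle point and the minima on both sides were optimised at B3LYP-D3(BJ)/def2-SVP, and each of the other levels is a single point on those geometries. At the saddle point the reacting atoms form a ring of five atoms, in an endo arrangement. How high does this saddle point stand above the separated molecules at each level? And how far does that number differ from one level to another? What follows is electronic energy at B3LYP-D3(BJ)/def2-SVP in the gas phase, with each barrier counted from the separated molecules, wherever nothing else is named.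

Take the shifts before the barriers, beginning with the level that keeps the basis set of the optimisation: with B3LYP-D3(BJ)/def2-SVP as the reference, PBE0-D3(BJ)/def2-SVP//B3LYP-D3(BJ)/def2-SVP gives a barrier, counted from the separated molecules, that is 1.5 kcal/mol lower, in electronic energy in the gas phase. The next level has a functional and a basis set of its own, and with B3LYP-D3(BJ)/def2-SVP as the reference, M06-2X/6-31G(d)//B3LYP-D3(BJ)/def2-SVP gives a barrier, counted from the separated molecules, that is 2.0 kcal/mol higher, in electronic energy in the gas phase. The third level also differs in both respects, and with B3LYP-D3(BJ)/def2-SVP as the reference, ωB97M-V/def2-TZVP//B3LYP-D3(BJ)/def2-SVP gives a barrier, counted from the separated molecules, that is 5.5 kcal/mol higher, in electronic energy in the gas phase.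

Now the barriers themselves, in the same sequence. The optimisation level itself gives a barrier that comes to 2.8 kcal/mol in electronic energy above the separated molecules at B3LYP-D3(BJ)/def2-SVP in the gas phase. Turning to the single points, the calculation arrives at a barrier that comes to 1.3 kcal/mol in electronic energy above the separated molecules at PBE0-D3(BJ)/def2-SVP//B3LYP-D3(BJ)/def2-SVP in the gas phase. With the complex as the starting point, the same saddle point has a barrier that comes to 11.0 kcal/mol in electronic energy above the complex of the two partners at PBE0-D3(BJ)/def2-SVP//B3LYP-D3(BJ)/def2-SVP in the gas phase. The depth of the complex is no sharp number here: in a double-zeta basis close partners borrow each other's basis functions, and that lowers both the complex and the transition state by a few kcal/mol against the separated molecules. Two levels remain, each with its own functional and its own basis set. The next single point yields a barrier that comes to 4.8 kcal/mol in electronic energy above the separated molecules at M06-2X/6-31G(d)//B3LYP-D3(BJ)/def2-SVP in the gas phase. The remaining one comes out with a barrier that comes to 8.3 kcal/mol in electronic energy above the separated molecules at ωB97M-V/def2-TZVP//B3LYP-D3(BJ)/def2-SVP in the gas phase.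

What of the far end of the path, the product `CC(=O)[C@@H]1C[C@@](C)(C(C)=O)ON1C`, at these same levels? The optimisation level has a reaction energy that comes to -28.0 kcal/mol in electronic energy between the separate, relaxed molecules of the two sides at B3LYP-D3(BJ)/def2-SVP in the gas phase. Beside it stands a reaction energy that comes to -35.6 kcal/mol in electronic energy between the separate, relaxed molecules of the two sides at PBE0-D3(BJ)/def2-SVP//B3LYP-D3(BJ)/def2-SVP in the gas phase. The next entry in the sequence is a reaction energy that comes to -39.1 kcal/mol in electronic energy between the separate, relaxed molecules of the two sides at M06-2X/6-31G(d)//B3LYP-D3(BJ)/def2-SVP in the gas phase. The sequence closes with a reaction energy that comes to -34.2 kcal/mol in electronic energy between the separate, relaxed molecules of the two sides at ωB97M-V/def2-TZVP//B3LYP-D3(BJ)/def2-SVP in the gas phase.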